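Problem. A vinyl enol ether rearranges within one molecule: `[H]/N=C/[C:7](O)=[CH:6]\[O:5][CH:2]=C>>[H]/N=C/[C:7](O)([CH:2]=C)[CH:6]=[O:5]`. How high is the barrier, and what is the reaction energy? The convention for the answer is this: the level is B3LYP-D3/TZVP in the gas phase and the energies are given in electronic energy, unless something else is named; a barrier is counted from the reactant as the data set optimised it on its own. The energies are the RGD1 data set's own, at B3LYP-D3/TZVP; the set assigned the saddle point to this reaction with a trained classifier and reports no path followed from it at a DFT level; bond orders and charges are ours, at B3LYP-D3(BJ)/def2-SVP on the data set's geometries.

Solution. Read the reactant drawing. O5 is an ether oxygen that sits between two alkene carbons: C2, which belongs to a vinyl group, and C6, which is double-bonded to C7. C7 also carries a hydroxyl group and the imine carbon. Now read the product drawing. The vinyl group hangs on C7, which has four single bonds, and C6 with O5 is an aldehyde. So the vinyl carbon has changed its partner. C2-O5 breaks and C7-C2 forms. C6-O5 rises to a double bond, and C7-C6 drops to a single bond. Nothing else in the skeleton changes; the imine, the hydroxyl group and the vinyl double bond are drawn alike on both sides.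

What shape does the saddle point take? The four atoms C2, O5, C6 and C7 are the only ones involved, and C2 has to be within reach of both O5 and C7, so the reacting atoms form a ring of four.

How tightly is C2 held between its two partners there? The calculation gives lengths of 2.20 Å for C7-C2 and 1.86 Å for C2-O5 at the transition state. For what comes next, charges are IAO charges and bond orders are Wiberg bond orders in the IAO basis, at B3LYP-D3(BJ)/def2-SVP on the data set's geometries. The vinyl carbon's two contacts come out as C2-O5 with a bond order of 0.46 at the transition state and C7-C2 with a bond order of 0.33. What of the two bonds that only change their order? The calculation gives C6-O5 with a bond order of 1.56 and C7-C6 with a bond order of 1.19.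

How far has the exchange of partners come overall? On that question, the two forming and breaking bonds have made 45% of their change in bond order on average, and the transition state is central. How evenly do the four changes share the work? The calculation gives a synchronicity of 0.77 at the transition state.

Does charge pile up on the migrating carbon or on the oxygen it is bonded to in the reactant? The calculation gives C2 with a charge of 0.00 e at the transition state and O5 with a charge of -0.32 e.

How high is the climb to this four-membered arrangement? The calculation gives a barrier of 60.5 kcal/mol in electronic energy at B3LYP-D3/TZVP in the gas phase (above the reactant as the data set optimised it on its own).

What does the trade of an enol ether for an aldehyde and a new carbon-carbon bond amount to in energy? The calculation gives a reaction energy of -14.7 kcal/mol in electronic energy at B3LYP-D3/TZVP in the gas phase (between the molecules of the two sides, each as the data set optimised it on its own).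

And the way back, with the vinyl group returning to oxygen? For that the calculation gives a reverse barrier of 75.2 kcal/mol in electronic energy at B3LYP-D3/TZVP in the gas phase (above the product as the data set optimised it on its own).

Answer: a barrier of 60.5 kcal/mol in electronic energy at B3LYP-D3/TZVP in the gas phase (above the reactant as the data set optimised it on its own); a reaction energy of -14.7 kcal/mol in electronic energy at B3LYP-D3/TZVP in the gas phase (between the molecules of the two sides, each as the data set optimised it on its own).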